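On the left of `CC[C:1](=[O:3])/[C:4](c1ccoc1)=[C:9](/C)[O:6][C:7](C)=O>>CC/[C:1]([O:3][C:7](C)=O)=[C:4](\c1ccoc1)[C:9](C)=[O:6]`, C1 is a ketone carbon carrying an ethyl group, with O3 as its carbonyl oxygen. Next to it stands C4, which bears a furan ring and is double-bonded to C9. C9 carries a methyl group and O6, and O6 carries the acetyl group through its carbonyl carbon C7. On the right, that acetyl group sits on O3 and C9 is the ketone carbon. O3-C7 forms and O6-C7 breaks. C1-C4 rises to a double bond and C9-O6 gains double-bond character, while O3-C1 drops to a single bond and C4-C9 drops to a single bond as well.

The step drawn here, read from left to right, is a 1,5-shift of an acyl group between the two oxygens of an enol ester of a 1,3-dicarbonyl compound.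

How high is the pass between these two structures? How much does that figure depend on the kind of energy quoted, on the method, and on the solvent? And where does the step end?

The level is ωB97M-V/def2-TZVP//B3LYP-D3(BJ)/def2-SVP in the gas phase and the energies are given in electronic energy, unless something else is named; a barrier is counted from the reactant at its lowest located minimum. On that footing the saddle point stands at a 13.7 kcal/mol barrier in electronic energy above the reactant at its lowest located minimum at ωB97M-V/def2-TZVP//B3LYP-D3(BJ)/def2-SVP in the gas phase.

Now for the kinds of energy. Counting zero-point energy, the calculation arrives at a 13.5 kcal/mol barrier in electronic energy with zero-point energy above the reactant at its lowest located minimum at ωB97M-V/def2-TZVP//B3LYP-D3(BJ)/def2-SVP in the gas phase. The enthalpy of activation is the difference in enthalpy between the saddle point and the reactant, the heat that has to go in at constant pressure to reach the top of the pass. Enthalpy comes next, at a 13.0 kcal/mol barrier in enthalpy above the reactant at its lowest located minimum at ωB97M-V/def2-TZVP//B3LYP-D3(BJ)/def2-SVP in the gas phase. Free energy brings a 14.7 kcal/mol barrier in free energy (harmonic, 1 atm) above the reactant at its lowest located minimum at ωB97M-V/def2-TZVP//B3LYP-D3(BJ)/def2-SVP in the gas phase. Another treatment of the low modes brings a 14.3 kcal/mol barrier in free energy (low modes after Grimme, 1 atm) above the reactant at its lowest located minimum at ωB97M-V/def2-TZVP//B3LYP-D3(BJ)/def2-SVP in the gas phase. The standard state then comes in, with a 14.7 kcal/mol barrier in free energy (harmonic, 1 M) above the reactant at its lowest located minimum at ωB97M-V/def2-TZVP//B3LYP-D3(BJ)/def2-SVP in the gas phase and a 14.3 kcal/mol barrier in free energy (low modes after Grimme, 1 M) above the reactant at its lowest located minimum at ωB97M-V/def2-TZVP//B3LYP-D3(BJ)/def2-SVP in the gas phase.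

Next, the method changes while the structures stay put. Keeping the structures of the saddle point and of the minima on both sides as B3LYP-D3(BJ)/def2-SVP gave them, the barrier in electronic energy above the reactant at its lowest located minimum in the gas phase is 12.2 kcal/mol at B3LYP-D3(BJ)/def2-SVP, 15.7 kcal/mol at M06-2X/6-311+G(d,p), 15.8 kcal/mol at M06-2X/6-31G(d), 14.4 kcal/mol at ωB97X-D/def2-SVP and 13.7 kcal/mol at ωB97M-V/def2-TZVP. Taking the methods one at a time, set against B3LYP-D3(BJ)/def2-SVP, M06-2X/6-311+G(d,p)//B3LYP-D3(BJ)/def2-SVP raises the barrier, counted from the reactant at its lowest located minimum, by 3.5 kcal/mol, both in electronic energy in the gas phase. For the smaller basis of that functional, set against B3LYP-D3(BJ)/def2-SVP, M06-2X/6-31G(d)//B3LYP-D3(BJ)/def2-SVP raises the barrier, counted from the reactant at its lowest located minimum, by 3.6 kcal/mol, both in electronic energy in the gas phase. For the remaining comparison, set against B3LYP-D3(BJ)/def2-SVP, ωB97X-D/def2-SVP//B3LYP-D3(BJ)/def2-SVP raises the barrier, counted from the reactant at its lowest located minimum, by 2.2 kcal/mol, both in electronic energy in the gas phase.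

Solvent comes last, with two continuum models for each of two solvents. Going from the gas phase to a conductor-like polarizable continuum model of acetonitrile at B3LYP-D3(BJ)/def2-SVP, in electronic energy, moves the barrier, counted from the reactant at its lowest located minimum, by 0.1 kcal/mol, which counts as about the same, and going from the gas phase to the SMD (solvation model based on density) continuum model of acetonitrile at B3LYP-D3(BJ)/def2-SVP, in electronic energy, moves the barrier, counted from the reactant at its lowest located minimum, by 0.3 kcal/mol, which counts as about the same. Likewise, going from the gas phase to a conductor-like polarizable continuum model of toluene at B3LYP-D3(BJ)/def2-SVP, in electronic energy, moves the barrier, counted from the reactant at its lowest located minimum, by 0.0 kcal/mol, which counts as about the same, and going from the gas phase to the SMD (solvation model based on density) continuum model of toluene at B3LYP-D3(BJ)/def2-SVP, in electronic energy, moves the barrier, counted from the reactant at its lowest located minimum, by 0.3 kcal/mol, which counts as about the same.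

The path ends with a reaction energy in electronic energy between the minima at the two ends of the path at B3LYP-D3(BJ)/def2-SVP in the gas phase that comes to -1.0 kcal/mol. The step has a reaction energy in electronic energy between the minima at the two ends of the path at ωB97M-V/def2-TZVP//B3LYP-D3(BJ)/def2-SVP in the gas phase that comes to -0.7 kcal/mol.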